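Look at this step with me: `C[C:8]#[N+:5][O-:3].COC[C:4](C(=O)OC)=[CH2:2]>>COC[C@@:4]1(C(=O)OC)[O:3][N:5]=[C:8](C)[CH2:2]1`. Which bonds have to be made? Two of them: C8-C2 forms and O3-C4 forms. Which bonds have to give way? Nothing on the drawing breaks outright. C8-N5 drops from a triple to a double bond, and C2-C4 drops to a single bond. And N5-O3? You see it drawn as a single bond on both sides of the arrow. What the drawing does change there is the formal charges: the plus on N5 and the minus on O3 stand on the reactant and are gone from the product.

Now take the partners one at a time. In the nitrile oxide `C[C:8]#[N+:5][O-:3]`, C8 carries a methyl group and is triply bonded to N5, and N5 is bonded to O3. That gives you a chain of three atoms, with C8 and O3 as its two ends. In `[CH2:2]=[C:4](COC)C(=O)OC`, C2 is a methylene end, doubly bonded to C4, and C4 carries a methoxymethyl group and a methyl ester group.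

Where does each end of the chain go? C8 bonds to the methylene end C2, and O3 bonds to the substituted carbon C4. Follow the atoms round in the product `COC[C@:4]1(C(=O)OC)[CH2:2][C:8](C)=[N:5][O:3]1`: C4, O3, N5, C8, C2 and back to C4. That is a five-membered ring, so you are looking at a cycloaddition. C8-N5 stays in that ring as its double bond, and C8 keeps its methyl group. C4 now has four different neighbours: O3, C2, the ester carbon and the methoxymethyl carbon. It is a stereocentre, and the drawing shows one configuration of it. At the saddle point the reacting atoms form a ring of five atoms, and in this transition state the ester carbonyl group is s-cis to the reacting C2-C4 double bond.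

Each number in a solvent rests on single points at the gas-phase geometries, in electronic energy at B3LYP-D3(BJ)/def2-SVP, and is set against the gas phase; the barrier is counted from the complex of the two partners; up to 0.5 kcal/mol counts as about the same. The calculation finds a barrier of 14.2 kcal/mol in the gas phase. Acetonitrile lowers the barrier by 1.3 kcal/mol in the conductor-like model and lowers it by 1.4 kcal/mol in SMD. Toluene lowers the barrier by 0.7 kcal/mol in the conductor-like model and lowers it by 0.5 kcal/mol in SMD: the second counts as about the same as in the gas phase. Acetonitrile leaves the barrier 0.6 kcal/mol below where toluene leaves it, both in the conductor-like model. Charges are IAO charges. The labelled atoms are C8, N5 and O3 of the nitrile oxide and C2 and C4 of its partner, and at them C8-C2 and O3-C4 form, C8-N5 drops to a double bond and C2-C4 drops to a single bond. At the transition state the labelled atoms bear 0.11 e less charge, signs aside, than at the reactant end of the path. Of every 100 steps computed alike whose labelled atoms bear over 0.10 e less charge, signs aside, at the transition state, acetonitrile in the conductor-like model lowers the barrier in 31, leaves it about the same in 36 and raises it in 33: this step is one of the 31 with the lower barrier; in SMD acetonitrile lowers this step's barrier.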